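`CC[n:6]1[n:3][c:2](C(OC)OC)[o:4][c:8]1=O`

You have a five-membered ring in front of you. Going round it, you meet N6, N3, C2, O4 and C8. An ethyl group sits on N6, a dimethoxymethyl group sits on C2, and C8 carries a doubly bonded oxygen, with N6 and O4 as its neighbours in the ring. Here is the step as drawn: `CC[n:6]1[n:3][c:2](C(OC)OC)[o:4][c:8]1=O>>CC[N-:6][N+:3]#[C:2]C(OC)OC.O=[C:8]=[O:4]`. As drawn, from left to right, this step is a loss of carbon dioxide from a 1,3,4-oxadiazol-2(3H)-one to a nitrile imine. Two bonds break, C2-O4 and N6-C8. To the right of the arrow, N6 carries a negative charge, N3 carries a positive one, and N3 and C2 share a triple bond.

What would you expect from these structures? The forecaster pictured the reaction run from right to left. There the anionic N6 should attack the electrophilic C8 first, and C2-O4 should close last. The forecaster concluded that C2-O4 would stretch first on the way to the right, and that N6-C8 would hang on longer through lone-pair donation from N6 into the carbonyl. The forecaster reasoned that carbon dioxide would be an excellent leaving fragment, but that the dipole with its separated charges and the stable linkage in the ring would push the barrier up. The forecaster judged that the fragmentation would be strongly endothermic, so the transition state should resemble the products and lie late. One saddle should lead smoothly to the separated fragments with no intermediate, so the path was expected to run in one stage.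

Now walk along the path with me. What follows is electronic energy at B3LYP-D3(BJ)/def2-SVP in the gas phase wherever nothing else is named, with each barrier counted from the minimum at the reactant end of the path. The charges are IAO charges and the bond orders are of Wiberg's kind, in the IAO basis.

Where does the transition state lie? The transition state lies at 51% of the stretch of the path in which the bonds change. Now look at C2-O4 and N6-C8: at 50% of the stretch of the path in which the bonds change the electronic energy at B3LYP-D3(BJ)/def2-SVP in the gas phase is 56.0 kcal/mol above the minimum at the reactant end of the path, with C2-O4 at 2.39 Å (bond order 0.15), N6-C8 at 1.67 Å (0.62).

How high is the climb? The calculation gives a 61.6 kcal/mol barrier in electronic energy above the minimum at the reactant end of the path at ωB97M-V/def2-TZVP//B3LYP-D3(BJ)/def2-SVP in the gas phase. Beside it stands a 55.9 kcal/mol barrier in electronic energy above the minimum at the reactant end of the path at B3LYP-D3(BJ)/def2-SVP in the gas phase. The blind forecast of 39.0 kcal/mol for the barrier in electronic energy above the minimum at the reactant end of the path at B3LYP-D3(BJ)/def2-SVP in the gas phase came out 16.9 kcal/mol too low.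

Do the two bonds break together or one after the other? The blind forecast that C2-O4 would change before N6-C8 along the path holds: along the path C2-O4 changes before N6-C8. Mark the two places on the path: C2-O4 is half changed at 28% of the stretch of the path in which the bonds change, and N6-C8 is half changed at 53% of that stretch. At the transition state, C2-O4 is further along than N6-C8. The blind forecast that the path would run in one stage holds: along the path the bonds change in one stage. On the position of the saddle, the blind forecast that the transition state would be late holds: judged by how far the bond changes have come at the transition state, 67% on average (under 40% early, over 60% late), the transition state is late; the per cent of the stretch says where it lies on the way, which is another measure.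

Read C2-O4 and N6-C8 again: at 100% of the stretch of the path in which the bonds change the electronic energy at B3LYP-D3(BJ)/def2-SVP in the gas phase is 47.7 kcal/mol above the minimum at the reactant end of the path, with C2-O4 at 2.93 Å (bond order 0.01), N6-C8 at 2.28 Å (0.11). The point at 100% of that stretch is not the path's end: its energy stands 9.3 kcal/mol above the minimum at the product end of the path. The step comes with a reaction energy of 38.4 kcal/mol in electronic energy between the minima at the two ends of the path at B3LYP-D3(BJ)/def2-SVP in the gas phase.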